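The bonds that have to break in `COC(=O)c1ccc([C@:3]2(C(F)(F)F)[CH2:1][C:4](=O)[O:8]2)cc1>>COC(=O)c1ccc([C:3](C(F)(F)F)=[O:8])cc1.O=[C:4]=[CH2:1]` are C1-C3 and O8-C4, and the bonds that have to gain a second link are C1-C4 and C3-O8.

The step drawn here, read from left to right, is a [2+2] cycloreversion of a beta-lactone to a ketene and a carbonyl compound.

The reactant is a beta-lactone, a four-membered ring made up of C1, C3, C4 and O8. C1 is a methylene carbon: it bears two hydrogens and is bonded to C3 and C4 in the ring. C4 is the carbonyl carbon of the lactone: it carries an exocyclic oxygen through a double bond and is joined to the ring oxygen O8 through a single bond. O8 links C4 to C3. C3 carries four different substituents: O8, C1, a trifluoromethyl group and a benzene ring, and it is drawn as a stereocentre of defined configuration. The benzene ring bears a methyl ester group para to C3. All four bonds of the lactone ring appear among the changes: C1-C3 and O8-C4 stand opposite each other and share no atom, and C1-C4 and C3-O8 are the other two sides of the ring. The bonds from C3 to the trifluoromethyl group and to the benzene ring stay intact, as do the ester group and the exocyclic oxygen on C4.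

One reactant molecule gives two product molecules. New in the first is the double bond C3-O8: C3 is now the carbonyl carbon of an aryl trifluoromethyl ketone, and the stereocentre is gone. New in the second is the double bond C1-C4: ketene, in which C4 bears double bonds to C1 and to its oxygen.

B3LYP-D3(BJ)/def2-SVP for energies, geometries and harmonic frequencies alike, an ideal gas at 298.15 K and 1 atm; in this class one molecule passes through the saddle point, and barriers count from the reactant at its lowest located minimum. A Gibbs free energy of activation adds to the electronic barrier the changes in zero-point energy, thermal enthalpy and, times minus the temperature, entropy. In electronic energy 53.1 kcal/mol, in free energy 49.8 kcal/mol: this reaction's correction comes to -3.3 kcal/mol. The entropy term alone comes to -0.9 kcal/mol: a single molecule keeps its translation and nearly all its rotation on the way to the saddle point. Four in five of 166 counted reactions of the class show a correction from -4.2 kcal/mol to -2.7 kcal/mol, median -3.4 kcal/mol; here it lies inside that range. For a further reaction of the class: its electronic barrier less 3.4 kcal/mol, margin 0.8 kcal/mol: enough in at least four of five counted reactions. What the median correction gives here, 49.7 kcal/mol, misses the computed 49.8 kcal/mol by 0.1 kcal/mol: inside the margin.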